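`Cl[C:2]#[N+:8][O-:4].C[C:6](C(F)F)=[O:7]`

Two bonds have to be made here, C2-O7 and O4-C6, and you can find both in the reaction as drawn: `Cl[C:2]#[N+:8][O-:4].C[C:6](C(F)F)=[O:7]>>C[C@@:6]1(C(F)F)[O:4][N:8]=[C:2](Cl)[O:7]1`. As drawn, from left to right, this step is a 1,3-dipolar cycloaddition of a nitrile oxide to a carbonyl group.

Take the left molecule, `[O-:4][N+:8]#[C:2]Cl`. You see C2 carrying the chlorine and a triple bond to N8, and N8 carrying O4, with a formal plus charge on N8 and a formal minus charge on O4. Now the other molecule, `C[C:6](=[O:7])C(F)F`. Here C6 is joined to a methyl group and a difluoromethyl group, and it has a double bond to O7.

Next, compare the two sides of the drawing. No bond is drawn as breaking. C2-N8 is drawn triple on the left and double on the right. O7-C6 drops to a single bond. O4-N8 is drawn single on both sides.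

The product, `C[C@@:6]1(C(F)F)[O:4][N:8]=[C:2](Cl)[O:7]1`, has a ring of five atoms. Go round that ring and you meet C6, O4, N8, C2 and O7. In it, C6 holds O4 and O7 along with its methyl group and its difluoromethyl group. C2 keeps its chlorine and holds O7 and N8. The formal charges on N8 and O4 are gone from the drawing. Keep these labels in hand, because you will need them on the path.

Two conventions now. Here the level is B3LYP-D3(BJ)/def2-SVP in the gas phase, energies are told in electronic energy and a barrier is measured from the complex of the two partners, save where something else is named. Bond orders are Wiberg bond orders in the IAO basis.

Put your eye on C2-O7 and O4-C6 in the calculation, where the point at 4% of the stretch of the path in which the bonds change has an electronic energy at B3LYP-D3(BJ)/def2-SVP in the gas phase of 7.2 kcal/mol above the complex of the two partners, with 2.36 Å for C2-O7 (bond order 0.05), 2.41 Å for O4-C6 (0.09).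

Where does the transition state lie? The transition state lies at 36% of the stretch of the path in which the bonds change.

And how high is it? The path carries a barrier that comes to 12.6 kcal/mol in electronic energy above the complex of the two partners at B3LYP-D3(BJ)/def2-SVP in the gas phase. Beside it stands a barrier that comes to 13.7 kcal/mol in electronic energy above the complex of the two partners at ωB97M-V/def2-TZVP//B3LYP-D3(BJ)/def2-SVP in the gas phase.

Is this transition state early or late? Early or late is judged here by the bond orders: on average the two forming bonds have come 26% of their way at the transition state (early under 40%, late over 60%), which makes it early; the place on the way, in per cent of the stretch, is a second measure.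

Along the path the bonds change in one stage.

Now go on to C2-O7 and O4-C6 once more, and you find that the point at 75% of the stretch of the path in which the bonds change has an electronic energy at B3LYP-D3(BJ)/def2-SVP in the gas phase of 7.3 kcal/mol below the complex of the two partners, with 1.57 Å for C2-O7 (bond order 0.81), 1.80 Å for O4-C6 (0.67).

At 75% of that stretch the path is not yet at its end: the energy there lies 27.2 kcal/mol above the minimum at the product end of the path. The calculation gives a reaction energy that comes to -34.5 kcal/mol in electronic energy between the minima at the two ends of the path at B3LYP-D3(BJ)/def2-SVP in the gas phase. With the geometries unchanged, a better level, ωB97M-V/def2-TZVP, gives this step a reaction energy of -43.5 kcal/mol.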